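Bonds to make and break in `C[C:7](=[O:6])/[CH:4]=[C:1](/c1ccc(C(F)(F)F)cc1)[CH3:5]>>C/[C:7]([OH:6])=[CH:4]/[C:1](c1ccc(C(F)(F)F)cc1)=[CH2:5]`: H5-O6 forms, H5-C5 breaks. That is one hydrogen travelling from the methyl carbon C5 to the carbonyl oxygen O6 of the same molecule. Reading along the drawing, C5 sits on C1, C1 is double-bonded to C4, C4 is joined to C7, and C7 carries O6. On the product side the double bonds have moved over: C5-C1 rises to a double bond, C4-C7 rises to a double bond, C1-C4 drops to a single bond, and C7-O6 drops to a single bond. O6 ends as a hydroxyl oxygen, and C5 as a methylene end.

The second reaction is the same step on `C[C:7](=[O:6])/[CH:4]=[C:1](\[CH3:5])C(F)(F)F`. Note to self: the labels carry over, with H5 on C5 in each reactant. The one change is the group on C1: 4-(trifluoromethyl)phenyl in the first molecule, trifluoromethyl in this one. Neither group is attached to C5 or to O6. C1 stands right next to C5, the carbon that gives up H5, and O6 lies beyond C4 and C7. Both products have the same new skeleton, with the hydroxyl group on C7 and the varied group still on C1.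

Open points for later. How high is the step with each group on C1? At the transition state, how far has H5-C5 come, the bond beside the change, and how far has H5-O6 come at the other end of the moving hydrogen? Where does each step end?

Now the climb. What follows is electronic energy at ωB97M-V/def2-TZVP on geometries from B3LYP-D3(BJ)/def2-SVP in the gas phase wherever nothing else is named, with each barrier counted from the reactant at its lowest located minimum. Across the swap on C1, going from the 4-(trifluoromethyl)phenyl member to the trifluoromethyl member raises the barrier in electronic energy above the reactant at its lowest located minimum at ωB97M-V/def2-TZVP//B3LYP-D3(BJ)/def2-SVP in the gas phase by 3.1 kcal/mol, from 28.9 kcal/mol to 32.0 kcal/mol.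

Next, each member's saddle point, taken bond by bond. By bond order is meant the Wiberg bond order in the IAO basis, at B3LYP-D3(BJ)/def2-SVP. I start from H5-C5, the bond beside the group, and hold it against H5-O6. H5-C5 and H5-O6 are about equally far along at the transition state of the 4-(trifluoromethyl)phenyl member. Then the other group on C1: at the transition state of the trifluoromethyl member, H5-C5 and H5-O6 are about equally far along. As for the place of the saddle point on the path, the transition state is central in both members. Setting the bond changes of the two members side by side, the two members are about the same in the mean share of their change in bond order that the two forming and breaking bonds have made, the share of its change in bond order that H5-O6 has made, the share of its change in bond order that H5-C5 has made and the synchronicity, all at the transition state.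

And the end of the step, with the hydroxyl group and the methylene end in place? The reaction energy in electronic energy between the separate, relaxed molecules of the two sides at ωB97M-V/def2-TZVP//B3LYP-D3(BJ)/def2-SVP in the gas phase for the 4-(trifluoromethyl)phenyl member, 9.1 kcal/mol, and that for the trifluoromethyl member, 9.1 kcal/mol, are about the same.

Beside the gap between the barriers I keep a second pair, where the barrier in electronic energy above the reactant at its lowest located minimum at B3LYP-D3(BJ)/def2-SVP in the gas phase for the trifluoromethyl member, 29.3 kcal/mol, is higher than that for the 4-(trifluoromethyl)phenyl member, 26.3 kcal/mol.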